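We have one chain on the board, `N/[CH:9]=[N:8]/[O:1][CH:2]=[O:6]`, and we read it from the amino end. An amino group sits on C9. C9 holds a hydrogen and a double bond to N8. N8 is joined to the linking oxygen O1, and O1 carries a formyl group, whose carbon C2 bears the hydrogen H2 and the carbonyl oxygen O6.

Three paths leave this chain. In all three the new bond C2-N8 forms and C9-N8 drops to a single bond. What differs is the other new bond and what is lost.

Path 1 runs `N/[CH:9]=[N:8]/O[CH:2]=O>>N[CH2:9][N:8]1O[C:2]1=O`. Here C9-H2 forms and C2-H2 breaks. H2 crosses from C2 to C9, and the product `N[CH2:9][N:8]1O[C:2]1=O` has a ring of three atoms: N8, the linking oxygen and C2, with the carbonyl oxygen still on C2.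

Path 2 runs `N/[CH:9]=[N:8]/[O:1][CH:2]=O>>N[CH:9]1[N:8]([CH:2]=O)[O:1]1`. Here C9-O1 forms and C2-O1 breaks. The formyl group passes from O1 to N8, and the product `N[CH:9]1[O:1][N:8]1[CH:2]=O` has a ring of three atoms: C9, N8 and O1.

Path 3 runs `N/[CH:9]=[N:8]/O[CH:2]=[O:6]>>N[C@@H:9]1[O:6][C@H:2]2O[N:8]21`. Here C9-O6 forms, C2-O6 drops to a single bond, and nothing breaks. The product `N[C@@H:9]1[O:6][C@H:2]2O[N:8]21` has a ring of four atoms, C9, O6, C2 and N8, fused along C2-N8 to a ring of three atoms, C2, N8 and the linking oxygen. Each of the three transition states has its reacting atoms in a ring of four atoms.

The forecaster reasoned that path 2 would be the tidiest, with electrons flowing around a compact cyclic array. It thought that the amino group on C9 would make N8 the nucleophilic partner reaching for C2. The forecaster expected that path 2 would have the lowest barrier. The forecaster argued that moving H2 across to C9 during ring closure would be geometrically demanding, and it expected path 1 to have a barrier above that of path 2. The forecaster pictured two polarised double bonds on a short tether in path 3, and it expected that ending in a fused bicyclic would give the highest barrier of the three.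

What follows is electronic energy at ωB97M-V/def2-TZVP on geometries from B3LYP-D3(BJ)/def2-SVP in the gas phase wherever nothing else is named, with each barrier counted from the minimum at the reactant end of the path. For the order of the three paths, the blind forecast that the barriers would rise in the order path 2, path 1 and path 3 does not hold: in rising order of the barrier in electronic energy above the minimum at the reactant end of the path at ωB97M-V/def2-TZVP//B3LYP-D3(BJ)/def2-SVP in the gas phase: path 3, 54.8 kcal/mol; path 2, 58.3 kcal/mol; path 1, 81.8 kcal/mol.

For paths 2 and 3, the barrier in electronic energy above the minimum at the reactant end of the path at ωB97M-V/def2-TZVP//B3LYP-D3(BJ)/def2-SVP in the gas phase of path 3 lies 3.5 kcal/mol below that of path 2. In the calculation, path 3 is favoured over path 2, of the paths computed. Paths 1 and 3 give another gap: the barrier in electronic energy above the minimum at the reactant end of the path at ωB97M-V/def2-TZVP//B3LYP-D3(BJ)/def2-SVP in the gas phase of path 3 lies 27.0 kcal/mol below that of path 1.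

What do the transition states look like? The charges are IAO charges and the bond orders are of Wiberg's kind, in the IAO basis, at B3LYP-D3(BJ)/def2-SVP. We start with path 1, where H2 is in transit. Its saddle point has C9-H2 at 1.52 Å and C2-N8 at 1.55 Å and C2-H2 at 1.37 Å at the transition state of path 1. At the transition state of path 1, C2-N8 is further along than C9-H2, and C2-N8 is further along than C2-H2 at the transition state of path 1.

Now path 2, where the formyl group is in transit. Its saddle point has C2-N8 at 1.56 Å and C9-O1 at 2.01 Å and C2-O1 at 1.62 Å at the transition state of path 2. At the transition state of path 2, C2-N8 is further along than C2-O1, and C2-O1 is further along than C9-O1 at the transition state of path 2.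

Path 3 shows C2-N8 at 1.53 Å and C9-O6 at 2.02 Å at the transition state of path 3. At the transition state of path 3, C9-O6 is less advanced than C2-N8. As for the position along each path, the transition state is central in all three paths.

We can set the charge on C2 side by side across the paths: C2 with a charge of 0.51 e at the transition state of path 1, C2 with a charge of 0.36 e at the transition state of path 2 and C2 with a charge of 0.39 e at the transition state of path 3.

Now the far ends of the paths, with the three products we drew. In rising order of the reaction energy in electronic energy between the minima at the two ends of the path at ωB97M-V/def2-TZVP//B3LYP-D3(BJ)/def2-SVP in the gas phase: path 2, 23.2 kcal/mol; path 1, 24.5 kcal/mol; path 3, 40.4 kcal/mol.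

The level of the geometries has its own barriers for the same saddle points. One is a barrier on path 1 of 83.2 kcal/mol in electronic energy above the minimum at the reactant end of the path at B3LYP-D3(BJ)/def2-SVP in the gas phase. Another is a barrier on path 2 of 61.6 kcal/mol in electronic energy above the minimum at the reactant end of the path at B3LYP-D3(BJ)/def2-SVP in the gas phase. The third is a barrier on path 3 of 60.5 kcal/mol in electronic energy above the minimum at the reactant end of the path at B3LYP-D3(BJ)/def2-SVP in the gas phase.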